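Notes to self, starting from the drawing: `C[Si](C)(C)C[N:9]=[N+:4]=[N-:3].CO[CH:6]=[CH2:2]>>CO[C@H:6]1[N:9](C[Si](C)(C)C)[N:4]=[N:3][CH2:2]1`. N9 of the azide carries the trimethylsilylmethyl group, while N3 at the far end of the azide carries no substituent. C6 of the alkene carries the methoxy group, and C2 is a bare methylene end.

The step drawn here, read from left to right, is a 1,3-dipolar cycloaddition of an azide to an alkene.

Two bonds form, N9-C6 and N3-C2. C6-C2 drops to a single bond, and so does N9-N4. The new ring holds five atoms: C6, N9, N4, N3 and C2.

The forecaster expected the methoxy group to be the main accelerating feature. The forecaster reasoned that the azide would have to bend and the alkene to pyramidalize, and that this should keep the step demanding. The forecaster reasoned that two pi bonds traded for two new sigma bonds should make the reaction energy clearly negative. It thought the lost stabilization of the azide and the weak new nitrogen-nitrogen single bond would temper that.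

So how high is the climb? Here the level is ωB97M-V/def2-TZVP//B3LYP-D3(BJ)/def2-SVP in the gas phase, energies are told in electronic energy and a barrier is measured from the separated molecules, save where something else is named. The calculation gives a barrier of 20.0 kcal/mol in electronic energy above the separated molecules at ωB97M-V/def2-TZVP//B3LYP-D3(BJ)/def2-SVP in the gas phase. The blind forecast of 18.0 kcal/mol for the barrier in electronic energy above the separated molecules at ωB97M-V/def2-TZVP//B3LYP-D3(BJ)/def2-SVP in the gas phase turned out 2.0 kcal/mol too low, which counts as a hit.

That is one number for one saddle point, and other kinds of energy give other numbers. Next along the kinds of energy comes a barrier of 21.0 kcal/mol in electronic energy with zero-point energy above the separated molecules at ωB97M-V/def2-TZVP//B3LYP-D3(BJ)/def2-SVP in the gas phase. Enthalpy brings a barrier of 20.4 kcal/mol in enthalpy above the separated molecules at ωB97M-V/def2-TZVP//B3LYP-D3(BJ)/def2-SVP in the gas phase.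

The quantity of activation that enters a rate expression is the difference between the saddle point and the separated molecules at a chosen temperature and standard state.

The saddle point stands at a barrier of 33.6 kcal/mol in free energy (harmonic, 1 atm) above the separated molecules at ωB97M-V/def2-TZVP//B3LYP-D3(BJ)/def2-SVP in the gas phase. Swapping the treatment of the low modes gives a barrier of 34.2 kcal/mol in free energy (low modes after Grimme, 1 atm) above the separated molecules at ωB97M-V/def2-TZVP//B3LYP-D3(BJ)/def2-SVP in the gas phase. Swapping the standard state gives a barrier of 31.7 kcal/mol in free energy (harmonic, 1 M) above the separated molecules at ωB97M-V/def2-TZVP//B3LYP-D3(BJ)/def2-SVP in the gas phase, and the remaining combination is a barrier of 32.3 kcal/mol in free energy (low modes after Grimme, 1 M) above the separated molecules at ωB97M-V/def2-TZVP//B3LYP-D3(BJ)/def2-SVP in the gas phase.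

Now the same structures at other levels: keeping the structures of the saddle point and of the minima on both sides as B3LYP-D3(BJ)/def2-SVP gave them, the barrier in electronic energy above the separated molecules in the gas phase is 13.6 kcal/mol at B3LYP-D3(BJ)/def2-SVP, 12.3 kcal/mol at B3LYP-D3(BJ)/6-31G(d), 17.8 kcal/mol at B3LYP-D3(BJ)/def2-TZVP, 13.6 kcal/mol at PBE0-D3(BJ)/def2-SVP and 20.0 kcal/mol at ωB97M-V/def2-TZVP. Against the geometry's own level, in electronic energy in the gas phase, the change from B3LYP-D3(BJ)/def2-SVP to B3LYP-D3(BJ)/6-31G(d)//B3LYP-D3(BJ)/def2-SVP lowers the barrier, counted from the separated molecules, by 1.3 kcal/mol. Then, in electronic energy in the gas phase, the change from B3LYP-D3(BJ)/def2-SVP to B3LYP-D3(BJ)/def2-TZVP//B3LYP-D3(BJ)/def2-SVP raises the barrier, counted from the separated molecules, by 4.2 kcal/mol. Swapping the functional, in electronic energy in the gas phase, the change from B3LYP-D3(BJ)/def2-SVP to PBE0-D3(BJ)/def2-SVP//B3LYP-D3(BJ)/def2-SVP moves the barrier, counted from the separated molecules, by 0.0 kcal/mol: the two values count as about the same.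

Continuum solvent comes last. Going from the gas phase to a conductor-like polarizable continuum model of acetonitrile at B3LYP-D3(BJ)/def2-SVP, in electronic energy, raises the barrier, counted from the separated molecules, by 1.4 kcal/mol. Next, going from the gas phase to the SMD (solvation model based on density) continuum model of acetonitrile at B3LYP-D3(BJ)/def2-SVP, in electronic energy, moves the barrier, counted from the separated molecules, by 0.3 kcal/mol: the two values count as about the same. For the second solvent, going from the gas phase to a conductor-like polarizable continuum model of toluene at B3LYP-D3(BJ)/def2-SVP, in electronic energy, moves the barrier, counted from the separated molecules, by 0.8 kcal/mol: the two values count as about the same. Likewise, going from the gas phase to the SMD (solvation model based on density) continuum model of toluene at B3LYP-D3(BJ)/def2-SVP, in electronic energy, moves the barrier, counted from the separated molecules, by 0.9 kcal/mol: the two values count as about the same.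

The step ends at `CO[C@@H]1CN=NN1C[Si](C)(C)C`. The path gives a reaction energy that comes to -24.0 kcal/mol in electronic energy between the minima at the two ends of the path at B3LYP-D3(BJ)/def2-SVP in the gas phase. The same path gives a reaction energy that comes to -30.0 kcal/mol in electronic energy between the minima at the two ends of the path at ωB97M-V/def2-TZVP//B3LYP-D3(BJ)/def2-SVP in the gas phase. The separated sides give a reaction energy that comes to -34.0 kcal/mol in electronic energy between the separate, relaxed molecules of the two sides at ωB97M-V/def2-TZVP//B3LYP-D3(BJ)/def2-SVP in the gas phase. The blind forecast of -31.0 kcal/mol for the reaction energy in electronic energy between the separate, relaxed molecules of the two sides at ωB97M-V/def2-TZVP//B3LYP-D3(BJ)/def2-SVP in the gas phase turned out 3.0 kcal/mol too high.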